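What does the reaction `[CH:8]#[N+:2][CH2-:4].C/[CH:9]=[CH:5]/Sc1ccccc1>>C[C@H:9]1[CH2:4][N:2]=[CH:8][C@@H:5]1Sc1ccccc1` change at its reacting atoms, and what barrier does the calculation give for it? The bonds to be made are C8-C5 and C4-C9, and C5-C9 drops to a single bond. As drawn, from left to right, this step is a 1,3-dipolar cycloaddition of a nitrile ylide to an alkene. The nitrile ylide `[CH:8]#[N+:2][CH2-:4]` is a chain of three heavy atoms: C8 carries one hydrogen and is joined by a triple bond to N2, which bears the formal positive charge, and N2 is joined by a single bond to C4, a methylene end with the formal negative charge. The alkene `C/[CH:9]=[CH:5]/Sc1ccccc1` is drawn trans: C9 bears a methyl group and one hydrogen, and C5 bears one hydrogen and a phenylthio group, attached through sulfur. The product `C[C@H:9]1[CH2:4][N:2]=[CH:8][C@@H:5]1Sc1ccccc1` is uncharged and has a new five-membered ring of C9, C4, N2, C8 and C5, with a double bond between N2 and C8. In that ring C5 now bears the phenylthio group next to C8, C9 bears the methyl group next to C4, and both are stereocentres. The geometries come from B3LYP-D3(BJ)/def2-SVP; the barriers, electronic energies in the gas phase, count from the separated molecules. This step's barrier reads 5.0 kcal/mol at B3LYP-D3(BJ)/def2-SVP and 6.8 kcal/mol at B3LYP-D3(BJ)/def2-TZVP, a move by +1.8 kcal/mol. For that change the class's median is +1.8 kcal/mol over 105 steps computed alike; eight of ten lie between +1.4 kcal/mol and +2.2 kcal/mol; this step lies inside that span. For a next step of this class computed alike, add the class's median to its barrier at B3LYP-D3(BJ)/def2-SVP and allow 0.4 kcal/mol either way for the barrier at B3LYP-D3(BJ)/def2-TZVP: the sum lay that near in eight of ten or more of the steps counted. On this step itself the barrier at B3LYP-D3(BJ)/def2-SVP lies 1.8 kcal/mol from the one at B3LYP-D3(BJ)/def2-TZVP; the median added brings it to 6.8 kcal/mol, 0.0 kcal/mol away: within the allowance. The 105 steps counted include this step.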